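`O=C(C(F)(F)F)[C:5]([CH:9]=[C:2]=[O:1])=[O:10].C1C[C:7](=[O:3])C1>>O=C(C(F)(F)F)[C:5]1=[CH:9][C:2](=[O:1])[O:3][C:7]2(CCC2)[O:10]1`

`FC(F)(F)[C:5]([CH:9]=[C:2]=[O:1])=[O:10].C1C[C:7](=[O:3])C1>>FC(F)(F)[C:5]1=[CH:9][C:2](=[O:1])[O:3][C:7]2(CCC2)[O:10]1`

One class holds both reactions shown: taken from left to right as drawn, either one is a [4+2] cycloaddition of an alpha-oxoketene with a carbonyl compound to a 1,3-dioxin-4-one.

The group on C5 is the single change between the two structures: the trifluoroacetyl member carries a trifluoroacetyl group there, the trifluoromethyl member a trifluoromethyl group. The left-hand side of each reaction holds two molecules. One is the ketene, in which C2 is doubly bonded to O1 and to C9; C9 bears one hydrogen and is joined to C5, the ketone carbon, which is doubly bonded to O10. The other is cyclobutanone, whose carbonyl carbon C7 is doubly bonded to O3. The right-hand side of each reaction holds one molecule, with a six-membered ring of O10, C5, C9, C2, O3 and C7. C2 is the carbonyl carbon of this ring, with O1 outside it, and C7 is the spiro centre shared with the four-membered ring.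

In both reactions, two bonds form, O10-C7 and C2-O3, and these join the two molecules. O10-C5, C9-C2 and C7-O3 each drop to a single bond, so their double bonds are gone, and C5-C9 rises to a double bond. The changed group stands directly on C5, an atom whose bonds change, on each side: on the ketone carbon on the left, and on a ring carbon of the C5-C9 double bond on the right. That places it next to O10 and C9.

Lower means more negative or less positive, and a lower member is named only where the two differ by more than 1.0 kcal/mol; the reaction energies compared are electronic ones, for the gas phase; right-hand side less left-hand side, taken between the separate, relaxed molecules of the two sides: that is either member's reaction energy; reactants and products keep the structures optimised at B3LYP-D3(BJ)/def2-SVP, at whichever level their energy is computed.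

At B3LYP-D3(BJ)/def2-SVP the reaction energy of the trifluoroacetyl member is -28.6 kcal/mol and that of the trifluoromethyl member -29.9 kcal/mol: the trifluoromethyl member is lower in reaction energy by 1.3 kcal/mol.

At ωB97M-V/def2-TZVP, -28.0 kcal/mol is computed as the reaction energy of the trifluoroacetyl member, -29.1 kcal/mol as that of the trifluoromethyl member; the trifluoromethyl member's reaction energy is the lower of the two, by 1.1 kcal/mol.

Subtracting the trifluoroacetyl member's reaction energy from the trifluoromethyl member's gives the energy of a formal exchange: the trifluoromethyl member's reaction forwards, the trifluoroacetyl member's backwards.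

The trifluoroacetyl member's reaction energy shifts by +0.6 kcal/mol between B3LYP-D3(BJ)/def2-SVP and ωB97M-V/def2-TZVP; the trifluoromethyl member's shifts by +0.8 kcal/mol; the difference was -1.3 kcal/mol and becomes -1.1 kcal/mol: a change of 0.2 kcal/mol.

From 468 reactions of this class 824 pairs were formed and counted: 0.6 kcal/mol is the median size of a difference's change, 1.3 kcal/mol that of a reaction energy's shift; in eight pairs out of ten the change is 1.4 kcal/mol or less; a lower member is named at B3LYP-D3(BJ)/def2-SVP in 551 pairs; at ωB97M-V/def2-TZVP that member stays lower in 472, gives way in 1, and the call is too close in 78; this pair is part of that count.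

Looking ahead to the next pair of this class, no correction is applied: the difference at B3LYP-D3(BJ)/def2-SVP is taken over at ωB97M-V/def2-TZVP, and eight times out of ten that misses by 1.4 kcal/mol or less; the lower member stays the lower in 472 of 551 pairs that can be ranked; single reaction energies are shifted at least twice as much, 1.3 kcal/mol against 0.6 kcal/mol in the median; what is measured is the change of level, not the error of either level.

In this pair the difference changes by 0.2 kcal/mol, within the rule's 1.4 kcal/mol; the trifluoromethyl member stays the lower member, at B3LYP-D3(BJ)/def2-SVP and at ωB97M-V/def2-TZVP.

How often such an estimate holds was counted on some computed cases of the class; for further cases it may hold less often.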